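Here is the step: `[Rh+2:5]<-1<-2<-3<-4([O:6]C(C(C)(C)C)=[O:1])(<-[n:2]5c(-c6[cH:4]cccc6OC)cc(c6c5nccc6C)O)<-[c]5(C)[c]1([c]4(C)[c]2(C)[c-]35C)C>>[Rh+2:5]<-1<-2<-3<-45(<-[n:2]6c(-c7[c:4]5cccc7OC)cc(c5c6nccc5C)O)(<-[O:6]=C([OH:1])C(C)(C)C)<-[c]5(C)[c]1(C)[c-]2(C)[c]4([c]35C)C`. Both geometries and energies were computed with OrbMol v2, a neural network potential. Begin at the far end of the drawing, at the methoxy group on the benzene ring. Walk from the carbon that carries it to the neighbouring ring carbon, the one that links out to the rest of the ligand. The other neighbour of that link carbon is C4, and C4 carries H4. Now cross the link into a pyridine ring, which is fused to a further pyridine ring. The hydroxy group sits on the ring you have just entered, and the methyl group sits on its fused partner. Its nitrogen, N2, reaches the metal, and there your walk ends.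

At the start Rh5 carries pentamethylcyclopentadienyl and pivalate. The pivalate touches Rh5 through O6, and its other oxygen, O1, stands away from the metal with its tert-butyl group behind it. The step is a metalation of an aromatic carbon by rhodium, with the proton passed to a bound carboxylate. In the drawing Rh5-C4 and H4-O1 form while C4-H4 breaks. The end of the drawing closes a new ring through Rh5, N2, the two link carbons and C4, and pivalic acid stays on Rh5 through O6. The whole carries one positive charge in all, with no counterion.

The drawing leaves the shape and the energies open; take them in turn. How does the metal reach the carbon? Rh5-C4 runs from 2.74 Å through 2.23 Å at the top of the barrier to 2.03 Å. What happens to the hydrogen on its way across? In the starting form C4-H4 is 1.09 Å, at the top of the barrier 1.34 Å. H4-O1 is 1.31 Å at the top of the barrier and 0.98 Å in the final form. How straight is its path at the crossing? The angle C4-H4-O1 measures 164° at the top of the barrier. What of the holds already on the metal? Rh5-N2 goes from 2.12 Å through 2.12 Å at the top of the barrier to 2.09 Å. Rh5-O6 runs from 2.04 Å through 2.10 Å at the top of the barrier to 2.17 Å. And the new ring? At the top of the barrier the angle N2-Rh5-C4 is 76°, in the final form 78°.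

OrbMol v2 was fitted to ωB97M-V/def2-TZVPD, and a small network taught at that level on like steps corrected its electronic energies. Now read the energies along the step, from its start. The measure is gas-phase electronic energy, from the first minimum. The path passes a saddle point 7.9 kcal/mol above the start. The barrier belongs to a single starting conformer. Where does that count begin? The barrier is counted from the form with a free carboxylate arm, not from the chelate. Where does the step finish? The end lies 7.9 kcal/mol below the start. The final form faces a return barrier of 15.8 kcal/mol. What do these figures leave out? Electronic energies hold no zero-point energy, and a hydrogen moves in this step.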